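The question asks what "the barrier" of this one step means: how high it is, from where it is counted, and at which level.

In `C=C/[CH:5]=[N+:1](/C)[O-:7]`, C5 carries a vinyl group and one hydrogen and is double-bonded to N1; N1 carries a methyl group and the formal positive charge, and O7, bonded to N1, carries the formal negative charge. In `COB(OC)[C:3]#[CH:9]`, C3 carries a boron atom with two methoxy groups, and C9, at the other end of the triple bond, carries one hydrogen. The reaction as drawn is `C=C/[CH:5]=[N+:1](/C)[O-:7].COB(OC)[C:3]#[CH:9]>>C=C[C@@H:5]1[N:1](C)[O:7][C:3](B(OC)OC)=[CH:9]1`. As drawn, from left to right, this step is a 1,3-dipolar cycloaddition of a nitrone to an alkyne. Two bonds form, C5-C9 and O7-C3. C5-N1 drops to a single bond, and C9-C3 goes from a triple bond to a double bond. C5, N1, O7, C3 and C9 make up a ring of five atoms in the product, with the vinyl group still on C5 and the boron atom still on C3.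

Three questions are open. How high is the saddle point that leads from these two molecules to the ring? Does that height depend on the point from which it is counted? And how does it respond when the structures stay and the level of the energy changes?

Energies are given in electronic energy at ωB97M-V/def2-TZVP//B3LYP-D3(BJ)/def2-SVP in the gas phase and a barrier is counted from the separated molecules, unless something else is named. For this saddle point the calculation gives a barrier of 11.9 kcal/mol in electronic energy above the separated molecules at ωB97M-V/def2-TZVP//B3LYP-D3(BJ)/def2-SVP in the gas phase.

The two partners also form a complex, the minimum at the reactant end of the path, and that minimum is a second starting point. The same saddle point has a barrier of 21.6 kcal/mol in electronic energy above the complex of the two partners at ωB97M-V/def2-TZVP//B3LYP-D3(BJ)/def2-SVP in the gas phase. How far apart do the two zeros lie at the level of the optimisation? Counted from the complex of the two partners the barrier in electronic energy at B3LYP-D3(BJ)/def2-SVP in the gas phase is 11.9 kcal/mol higher than counted from the separated molecules. The depth of the complex is no sharp number here: in a double-zeta basis close partners borrow each other's basis functions, and that lowers both the complex and the transition state by a few kcal/mol against the separated molecules.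

The next question leaves the starting point alone and changes the level. One set of structures, the saddle point and the minima on both sides as optimised at B3LYP-D3(BJ)/def2-SVP, gives a barrier in electronic energy above the separated molecules in the gas phase of 7.2 kcal/mol at B3LYP-D3(BJ)/def2-SVP, 14.7 kcal/mol at B3LYP/6-31G(d), 13.0 kcal/mol at B3LYP-D3(BJ)/def2-TZVP, 5.2 kcal/mol at PBE0-D3(BJ)/def2-SVP and 11.9 kcal/mol at ωB97M-V/def2-TZVP.

Three of these values can also be read as shifts from the level of the optimisation. In electronic energy in the gas phase, the change from B3LYP-D3(BJ)/def2-SVP to B3LYP-D3(BJ)/def2-TZVP//B3LYP-D3(BJ)/def2-SVP raises the barrier, counted from the separated molecules, by 5.8 kcal/mol. Likewise, in electronic energy in the gas phase, the change from B3LYP-D3(BJ)/def2-SVP to B3LYP/6-31G(d)//B3LYP-D3(BJ)/def2-SVP raises the barrier, counted from the separated molecules, by 7.5 kcal/mol. For the third, in electronic energy in the gas phase, the change from B3LYP-D3(BJ)/def2-SVP to PBE0-D3(BJ)/def2-SVP//B3LYP-D3(BJ)/def2-SVP lowers the barrier, counted from the separated molecules, by 2.0 kcal/mol.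

Where does the path end? It ends at `C=C[C@H]1C=C(B(OC)OC)ON1C`, with the ring closed. The step has a reaction energy that comes to -25.9 kcal/mol in electronic energy between the minima at the two ends of the path at B3LYP-D3(BJ)/def2-SVP in the gas phase. The path shows a reaction energy that comes to -30.8 kcal/mol in electronic energy between the minima at the two ends of the path at ωB97M-V/def2-TZVP//B3LYP-D3(BJ)/def2-SVP in the gas phase.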